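A: What the forecaster could see were the two structures, `CC[C:7]1=[CH:6][C:9](=O)[C@H:8]1Cl` and `CC/C(C=C=O)=C\Cl`, the bonds that change, the level and the medium. Every number of the calculation stayed hidden from it.

B: What can anyone read off those structures?

A: The reactant holds a four-membered ring. C7 carries an ethyl group, C8 a chlorine and C9 the carbonyl oxygen, while C7 and C6 share the ring double bond. C9-C8 breaks. C9-C6 rises to a double bond and C7-C8 rises to a double bond, while C6-C7 drops to a single bond.

B: Which class of step is that?

A: The step drawn here, read from left to right, is an electrocyclic ring opening of a cyclobutenone to a vinylketene.

B: How did the forecaster approach the barrier?

A: The forecaster reasoned that the chlorine on C8 would turn outward and ease the opening by donating into the partly broken bond. The forecaster thought the carbonyl at C9 would help as well, since the forming ketene should accept electron density as the bond stretches. The forecaster judged that the cost of breaking a ring sigma bond would stand against that help.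

B: And the breaking bond itself?

A: The forecaster expected C9-C8 to be strongly stretched at the transition state.

B: What would place the transition state along the path?

A: The forecaster argued that the overall enthalpy change should be close to neutral or mildly exothermic, so the transition state should be central.

B: Then let us turn to the calculation. What is the convention for its energies?

A: For everything from here on, what follows is enthalpy at ωB97M-V/def2-TZVP on geometries from B3LYP-D3(BJ)/def2-SVP in the gas phase wherever nothing else is named, with each barrier counted from the reactant at its lowest located minimum.

B: How do the two ends compare?

A: Setting one side against the other, the calculation arrives at a reaction energy in enthalpy between the separate, relaxed molecules of the two sides at ωB97M-V/def2-TZVP//B3LYP-D3(BJ)/def2-SVP in the gas phase that comes to -0.2 kcal/mol.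

B: Is there an intermediate between them?

A: The path runs in one stage.

B: How high is the climb?

A: The calculation puts it at a 24.4 kcal/mol barrier in enthalpy above the reactant at its lowest located minimum at ωB97M-V/def2-TZVP//B3LYP-D3(BJ)/def2-SVP in the gas phase. The blind forecast of 27.0 kcal/mol for the barrier in enthalpy above the reactant at its lowest located minimum at ωB97M-V/def2-TZVP//B3LYP-D3(BJ)/def2-SVP in the gas phase lies 2.6 kcal/mol over the calculated value.

B: What happens to the ring bond on the way up?

A: The path starts with a C9-C8 distance of 1.57 Å at the reactant end of the path and reaches a C9-C8 distance of 2.10 Å at the transition state. The forecast of 2.12 Å for C9-C8 is 0.02 Å longer than the calculated value and counts as a hit.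

B: And the bonding at that point?

A: Charges are IAO charges and bond orders are Wiberg bond orders in the IAO basis, at B3LYP-D3(BJ)/def2-SVP. The computed structure has C9-C8 with a bond order of 0.41 at the transition state, and C9-C8 has covered 57% of the way to its product bond order.

B: What of the other three bonds on the list?

A: They stand at C9-C6 with a bond order of 1.34, C7-C8 with a bond order of 1.30 and C6-C7 with a bond order of 1.38.

B: What charges do the two atoms of the breaking bond carry?

A: The reactant has a charge of 0.37 e on C9 at the reactant end of the path and a charge of -0.15 e on C8. The transition state carries a charge of 0.39 e on C9 at the transition state and a charge of -0.25 e on C8.

B: Where does all this place the transition state on the path?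

A: The blind forecast that the transition state would be central holds: the transition state is central.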